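Let us write the step out on the board, so that we can see what has to be made and what has to be broken: `COC(=O)[C:9](C)=[N+:5]=[N-:7].N#C[C:6]#[CH:2]>>COC(=O)[C@@:9]1(C)[N:5]=[N:7][C:6](C#N)=[CH:2]1`.

Two bonds form, C9-C2 and N7-C6, and none breaks outright. C9-N5 drops to a single bond. C2-C6 starts as a triple bond and ends as a double bond in the ring. We read the neighbours off the drawing. C9 carries the methyl group and the ester group, C6 carries the cyano group, and C2 carries its hydrogen. Walking round the product, we count C9, N5, N7, C6 and C2, a ring of five atoms, and C9 ends up as a carbon with four different neighbours.

The step drawn here, read from left to right, is a 1,3-dipolar cycloaddition of a diazo compound to an alkyne.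

What we cannot read off the drawing is an energy. How high is the saddle point between these two sides? How far does that number differ from one level to another? And how far does the reaction energy differ?

The geometries all come from one place: the saddle point and the minima on both sides are optimised at B3LYP-D3(BJ)/def2-SVP, and every other level on our list is a single point on those geometries. The level is B3LYP-D3(BJ)/def2-SVP in the gas phase and the energies are given in electronic energy, unless something else is named; a barrier is counted from the separated molecules.

We take the shifts ahead of the barriers themselves, one functional after another. With the basis set as the one change, in electronic energy in the gas phase, the change from B3LYP-D3(BJ)/def2-SVP to B3LYP-D3(BJ)/def2-TZVP//B3LYP-D3(BJ)/def2-SVP raises the barrier, counted from the separated molecules, by 2.4 kcal/mol. Changing the functional as well, we note that in electronic energy in the gas phase, the change from B3LYP-D3(BJ)/def2-SVP to M06-2X/def2-TZVP//B3LYP-D3(BJ)/def2-SVP raises the barrier, counted from the separated molecules, by 4.9 kcal/mol. The third entry on the board brings in a third functional, where in electronic energy in the gas phase, the change from B3LYP-D3(BJ)/def2-SVP to ωB97X-D/6-311+G(d,p)//B3LYP-D3(BJ)/def2-SVP raises the barrier, counted from the separated molecules, by 3.7 kcal/mol. The fourth entry keeps that functional with another basis set, and there in electronic energy in the gas phase, the change from B3LYP-D3(BJ)/def2-SVP to ωB97X-D/def2-TZVP//B3LYP-D3(BJ)/def2-SVP raises the barrier, counted from the separated molecules, by 5.3 kcal/mol.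

With the four shifts on the board, we turn to the barriers themselves, and one further level joins the list. How high does the saddle point stand above the diazo compound and the alkyne? On the geometries optimised at B3LYP-D3(BJ)/def2-SVP, the saddle point's and those of the minima on both sides, the barrier in electronic energy above the separated molecules in the gas phase comes to 9.8 kcal/mol at B3LYP-D3(BJ)/def2-SVP, 8.7 kcal/mol at B3LYP-D3(BJ)/6-31G(d), 12.2 kcal/mol at B3LYP-D3(BJ)/def2-TZVP, 14.6 kcal/mol at M06-2X/def2-TZVP, 13.5 kcal/mol at ωB97X-D/6-311+G(d,p) and 15.0 kcal/mol at ωB97X-D/def2-TZVP.

Now the other end of the step, the product `COC(=O)[C@]1(C)C=C(C#N)N=N1` against the separated diazo compound and alkyne. The board takes a -43.3 kcal/mol reaction energy in electronic energy between the separate, relaxed molecules of the two sides at B3LYP-D3(BJ)/def2-SVP in the gas phase, with a -46.6 kcal/mol reaction energy in electronic energy between the separate, relaxed molecules of the two sides at B3LYP-D3(BJ)/6-31G(d)//B3LYP-D3(BJ)/def2-SVP in the gas phase next to it. Under these we write a -38.5 kcal/mol reaction energy in electronic energy between the separate, relaxed molecules of the two sides at B3LYP-D3(BJ)/def2-TZVP//B3LYP-D3(BJ)/def2-SVP in the gas phase, and then a -42.7 kcal/mol reaction energy in electronic energy between the separate, relaxed molecules of the two sides at M06-2X/def2-TZVP//B3LYP-D3(BJ)/def2-SVP in the gas phase. The list ends with a -47.6 kcal/mol reaction energy in electronic energy between the separate, relaxed molecules of the two sides at ωB97X-D/6-311+G(d,p)//B3LYP-D3(BJ)/def2-SVP in the gas phase, and with a -45.7 kcal/mol reaction energy in electronic energy between the separate, relaxed molecules of the two sides at ωB97X-D/def2-TZVP//B3LYP-D3(BJ)/def2-SVP in the gas phase.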